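`C[c:7]1[n:11][n:5][cH:6][n:4][n:1]1.Br[C:2]#[CH:10]`

A methyl group sits on C7 of the azine ring and a hydrogen on C6, the ring carbon across from it; on the alkyne, a bromine sits on C2 and a hydrogen on C10: `C[c:7]1[n:11][n:5][cH:6][n:4][n:1]1.Br[C:2]#[CH:10]>>C[C@:7]12[N:11]=[N:5][C@H:6]([N:4]=[N:1]1)[C:2](Br)=[CH:10]2`. As drawn, from left to right, this step is a Diels-Alder reaction of an azine with an alkyne. 

The left side has two molecules. One is a six-membered ring of four nitrogens and two carbons, with the nitrogens in two adjacent pairs, N1 with N4 and N11 with N5, and C7 and C6 between the pairs. The other is just two carbons joined by a triple bond. The right side has one molecule, a bicycle in which C7 and C6 are the bridgeheads, joined by three bridges of two atoms each. Two bonds form: C7-C10 and C6-C2. The methyl-bearing ring carbon therefore takes the hydrogen-bearing alkyne carbon, and the bromine-bearing alkyne carbon takes the ring carbon with the hydrogen. No bond breaks outright. C10-C2 drops to a double bond. C7-N1, C7-N11, N4-C6 and N5-C6 each drop to a single bond, and N1-N4 and N11-N5 each rise to a double bond. The methyl group now stands on a carbon with four single bonds, and the bromine on a carbon of the new bridge's double bond.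

The class is one in which two molecules become one; the two reaction energies told here are taken between the separate, relaxed molecules of the two sides, as the product side's energy less the reactant side's; everything here is at B3LYP-D3(BJ)/def2-SVP in the gas phase, the geometries and harmonic frequencies too. The correction of this step is +3.1 kcal/mol: its reaction energy is -44.8 kcal/mol in electronic energy and -41.7 kcal/mol with zero-point energy. The correction is a change in zero-point energy, the energy that every vibration keeps even at absolute zero: one molecule made from two has more vibrations than the two had together. Whatever the class, over 30,156 computed steps in which two molecules become one, the largest with 28 non-hydrogen atoms, the middle one of the corrections is +4.5 kcal/mol; four in five stay between +3.4 kcal/mol and +5.6 kcal/mol; without a class to go by, the rule by the count of molecules gives the estimate: the electronic reaction energy plus 4.5 kcal/mol, with a margin of 1.1 kcal/mol. That count is mostly of cycloadditions, though, and a whole class of any kind can lie outside its margin. Within the class, over 182 counted steps, the correction has its median at +3.5 kcal/mol; +3.0 kcal/mol to +3.9 kcal/mol holds four of five; this step lies inside that range. For a further step of the class: add 3.5 kcal/mol to its electronic reaction energy to obtain the one with zero-point energy; margin 0.5 kcal/mol, that range's farthest reach from its median, which covers at least four in five of the counted steps; a margin here is on the correction alone, not on the reaction energy's own accuracy. Here the rule by the count of molecules yields -40.3 kcal/mol and the calculation -41.7 kcal/mol: a gap of 1.4 kcal/mol, outside that rule's margin of 1.1 kcal/mol. With the class's median instead, -44.8 kcal/mol plus 3.5 kcal/mol makes -41.3 kcal/mol, 0.4 kcal/mol away from the computed -41.7 kcal/mol, inside the class's margin of 0.5 kcal/mol; here the class's rule comes nearer.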